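Two molecules, so I start by reading what sits where. On the left is `[BH3-:3][NH3+:4]`. Boron B3 and nitrogen N4 are joined. B3 carries three hydrogens and a formal negative charge. N4 carries three hydrogens and a formal positive charge. I name one hydrogen on each atom: H3 on B3, H4 on N4.

The other partner is `CC(=O)OC[CH:1]=[O:9]`. Its reacting end is C1, an aldehyde carbon, doubly bonded to O9. C1 has one hydrogen of its own. Next to C1 stands a methylene carbon, and that carbon carries the oxygen of an acetate ester.

As drawn, from left to right, this step is a transfer of two hydrogens from an amine borane to a carbonyl group.

Now the bookkeeping. I compare the two sides of the reaction. H3 moves from B3 to C1. H4 moves from N4 to O9. H3-C1 forms. H4-O9 forms. B3-H3 breaks. H4-N4 breaks. That makes two bonds forming and two breaking. C1-O9 drops to a single bond. One product is `CC(=O)OCCO`, and the other is `BN`.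

So I have four bonds to track, and I need a measure for them. Bond orders are Wiberg bond orders in the IAO basis.

What is open? Where on the path does the transition state lie? How high is the barrier? How many stages does the path run in? Do the four bonds change together, or one after the other?

I need a scale for the energies now. Barriers are counted from the complex of the two partners; unless something else is named they are given in electronic energy, in the gas phase, at B3LYP-D3(BJ)/def2-SVP.

H3 and H4 each have an old partner and a new one. I read both distances for each hydrogen. At 3% of the stretch of the path in which the bonds change the electronic energy at B3LYP-D3(BJ)/def2-SVP in the gas phase is 3.5 kcal/mol above the complex of the two partners, with H4-O9 at 1.86 Å (bond order 0.05), H3-C1 at 2.00 Å (0.07), H4-N4 at 1.03 Å (0.85), B3-H3 at 1.23 Å (0.89).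

Next I look for the saddle point. The transition state comes at 47% of the stretch of the path in which the bonds change, and judged by how far the bond changes have come, the transition state is early.

Height next. The calculation finds a barrier in electronic energy above the complex of the two partners at B3LYP-D3(BJ)/def2-SVP in the gas phase that comes to 10.1 kcal/mol. Beside it I place a barrier in electronic energy above the complex of the two partners at ωB97M-V/def2-TZVP//B3LYP-D3(BJ)/def2-SVP in the gas phase that comes to 14.3 kcal/mol.

Stages next. The path runs in one stage.

Now the bonds against each other, pair by pair, at the saddle point. I take the two around H3. B3-H3 and H3-C1 are about equally far along at the transition state. I take the two around H4. H4-O9 and H4-N4 are about equally far along at the transition state. Then I compare across the two hydrogens. H3-C1 is further along than H4-O9 at the transition state, and B3-H3 is further along than H4-N4 at the transition state.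

I also want each bond on the scale of the path. For the two around H3, B3-H3 is half changed at 47% of the stretch of the path in which the bonds change, and H3-C1 is half changed at 48% of that stretch. For the two around H4, H4-O9 is half changed at 54% of that stretch, and H4-N4 is half changed at 54% of that stretch.

Past the saddle point I keep going along the path. I read the same four bonds again. At 99% of the stretch of the path in which the bonds change the electronic energy at B3LYP-D3(BJ)/def2-SVP in the gas phase is 11.8 kcal/mol below the complex of the two partners, with H4-O9 at 0.98 Å (bond order 0.77), H3-C1 at 1.11 Å (0.89), H4-N4 at 1.78 Å (0.10), B3-H3 at 2.01 Å (0.05). At 99% of that stretch the path is not yet at its end: the energy there lies 9.2 kcal/mol above the minimum at the product end of the path. The whole step carries a reaction energy of -21.0 kcal/mol in electronic energy between the minima at the two ends of the path at B3LYP-D3(BJ)/def2-SVP in the gas phase.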